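`CC[C:1]#[N+:6][CH-:3][C:4]1=[C:7]([CH3:5])CCCC1>>CC/[CH:1]=[N:6]/[CH:3]=[C:4]1/CCCC[C:7]1=[CH2:5]`

`N#CC[C:1]#[N+:6][CH-:3][C:4]1=[C:7]([CH3:5])CCCC1>>N#CC/[CH:1]=[N:6]/[CH:3]=[C:4]1/CCCC[C:7]1=[CH2:5]`

Read from left to right, both reactions drawn here are of one class: each is a [1,6] shift of hydrogen from a methyl group, cis to the dipole on the far carbon of the vinyl group, to the nitrile carbon of a C-vinyl nitrile ylide, giving a 2-azatriene.

The two structures differ at one spot: C1 carries an ethyl group in the ethyl member and a cyanomethyl group in the cyanomethyl member. That group sits directly on C1, an atom that gains a bond. Each reactant has two formal charges, plus on N6 and minus on C3. C1 is triple-bonded to N6, N6 is joined to C3, and C3 carries one hydrogen and is joined to C4. Each reactant also holds a six-membered carbon ring. C4 and C7 are ring atoms joined by a double bond, and C7 carries a methyl group whose carbon is C5 and one of whose hydrogens is H5. In both members the H5-C5 bond breaks and the H5-C1 bond forms, which carries H5 from the methyl carbon to the nitrile carbon. C5-C7 rises to a double bond, C4-C3 rises to a double bond, and C7-C4 drops to a single bond. The triple bond at C1 is drawn as a double bond to N6 in the product, and both formal charges are gone. The products are the matching azatrienes: C5 is a methylene end on C7, C3 is double-bonded to C4, and the chain runs from C3 through N6 to C1, which holds the former H5 beside its ethyl or cyanomethyl group.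

A gap is called only where it is larger than 1.0 kcal/mol; the numbers compared are electronic energies in the gas phase; the energies at both levels rest on the geometries optimised at B3LYP-D3(BJ)/def2-SVP; a barrier means, for both members, the height above the reactant at its lowest located minimum.

For the ethyl member the barrier at B3LYP-D3(BJ)/def2-SVP is 13.9 kcal/mol, for the cyanomethyl member it is 15.8 kcal/mol; the ethyl member's is the lower by 1.9 kcal/mol.

At B3LYP-D3(BJ)/def2-TZVP, the ethyl member has a barrier of 15.3 kcal/mol and the cyanomethyl member one of 17.4 kcal/mol, a gap of 2.1 kcal/mol with the ethyl member as the lower.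

Set against B3LYP-D3(BJ)/def2-SVP, B3LYP-D3(BJ)/def2-TZVP moves the ethyl member's barrier by +1.4 kcal/mol and the cyanomethyl member's by +1.6 kcal/mol; the gap between the two, counted as the cyanomethyl member's barrier less the ethyl member's, changes from +1.9 kcal/mol to +2.1 kcal/mol, by 0.2 kcal/mol.

Among 123 counted pairs that 113 reactions of the class form, barriers move by 1.3 kcal/mol in the median, gaps by 0.3 kcal/mol, each taken without its sign; in eight of ten pairs the gap moves by 0.6 kcal/mol at most; of the 40 pairs with a called gap at B3LYP-D3(BJ)/def2-SVP the order is the same at B3LYP-D3(BJ)/def2-TZVP for 31, the other way round for none and too close to call for 9; this pair is among those counted.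

For a further pair of this class, what the gap is at B3LYP-D3(BJ)/def2-SVP serves as the estimate at B3LYP-D3(BJ)/def2-TZVP, and eight of ten stay within 0.6 kcal/mol of that; the barriers themselves move at least twice as far: 1.3 kcal/mol in the median against 0.3 kcal/mol; what is counted is what the change of level does to a pair's gap, not the error of either level.

This pair's gap moves by 0.2 kcal/mol, within the allowance of 0.6 kcal/mol; the ethyl member has the lower barrier at B3LYP-D3(BJ)/def2-SVP and at B3LYP-D3(BJ)/def2-TZVP alike: the order holds.

How often such an estimate holds was counted on some computed cases of the class; for further cases it may hold less often.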